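`C[C@@H:1]1[CH:7]=[C:6](C(F)(F)F)[CH2:9][O:8][C:2]1=O>>C/[CH:1]=[CH:7]/[C:6](C(F)(F)F)=[CH2:9].O=[C:2]=[O:8]`

`C[Si](C)(C)[C:6]1=[CH:7][C@H:1](C)[C:2](=O)[O:8][CH2:9]1>>C[Si](C)(C)[C:6](/[CH:7]=[CH:1]/C)=[CH2:9].O=[C:2]=[O:8]`

The pair shown is made of two reactions of a single class: from left to right as drawn, a retro-hetero-Diels-Alder loss of carbon dioxide from a 3,6-dihydro-2-pyranone to a diene each time.

The trifluoromethyl member and the trimethylsilyl member open on the same ring and both give carbon dioxide. On the left-hand side of each stands one molecule, a six-membered ring of C1, C7, C6, C9, O8 and C2, with a methyl group on C1, a carbonyl oxygen on C2 and a double bond between C7 and C6. On the right-hand side stand two molecules: carbon dioxide, built from C2, O8 and the carbonyl oxygen, and an open diene whose chain runs C1, C7, C6, C9. The ring is cut in two places: C1-C2 breaks and C9-O8 breaks. C1-C7 rises to a double bond, C6-C9 rises to a double bond, and O8-C2 rises to a double bond in the carbon dioxide. C7-C6 drops to a single bond. The one group that is changed sits on C6, an atom whose bonds change, on both sides of the arrow. The trifluoromethyl member has carbon bound to C6 there, the trimethylsilyl member silicon. On the left-hand side that carbon is a ring atom of the alkene; on the right-hand side it is an inner carbon of the diene, between C7 and C9.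

Lower means more negative or less positive, and a lower member is named only where the two differ by more than 1.0 kcal/mol; the four reaction energies are computed at B3LYP-D3(BJ)/def2-SVP for the gas phase; a reaction energy is, for both members, the difference between the separate, relaxed molecules of the two sides, left-hand side subtracted from right-hand side; reactants and products keep the structures optimised at B3LYP-D3(BJ)/def2-SVP, where their harmonic frequencies are computed as well; in the free energies the temperature is 298.15 K and each molecule is an ideal gas at 1 atm; one molecule ends as two in both reactions: translation and rotation are gained at the cost of vibration, a gain of entropy that the free energy counts and the electronic energy does not.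

In electronic energy the trifluoromethyl member shows a reaction energy of 0.5 kcal/mol, the trimethylsilyl member one of 2.8 kcal/mol: the trifluoromethyl member is lower in reaction energy by 2.3 kcal/mol.

The trifluoromethyl member has a reaction energy of -14.1 kcal/mol in free energy, the trimethylsilyl member one of -11.8 kcal/mol; the trifluoromethyl member's reaction energy is the lower of the two, by 2.3 kcal/mol.

The difference, the trimethylsilyl member's reaction energy less the trifluoromethyl member's, is itself a reaction energy: that of a formal exchange, the trimethylsilyl member's reaction run forwards and the trifluoromethyl member's run backwards.

The shifts from electronic energy to free energy are -14.6 kcal/mol (the trifluoromethyl member) and -14.6 kcal/mol (the trimethylsilyl member); the difference is +2.3 kcal/mol both times: unchanged to the tenth.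

Within the class (300 counted pairs from 247 reactions), signs aside, the median is 14.4 kcal/mol for a reaction energy's shift and 0.5 kcal/mol for a difference's change, and 1.2 kcal/mol bounds the change in eight pairs out of ten; 215 pairs can be ranked in electronic energy, and in free energy the ranking is unchanged in 176, reversed in 1 and lost, as too close, in 38; this pair was itself counted.

Looking ahead to the next pair of this class, the difference in electronic energy serves as the estimate in free energy, to within 1.2 kcal/mol eight times out of ten; in 176 of the 215 ranked pairs the lower member stays the same; the 0.5 kcal/mol of a difference compares with 14.4 kcal/mol for a reaction energy on its own: at least double; the 1.2 kcal/mol reflects how the differences scatter, not how accurate the harmonic treatment is.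

In this pair the difference is the same to the tenth at both settings, within the rule's 1.2 kcal/mol; in electronic energy as in free energy, the lower reaction energy belongs to the trifluoromethyl member.

How often such an estimate holds was counted on some computed cases of the class; for further cases it may hold less often.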